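Let us put the step on the board and look at what sits around the reacting atoms: `CCC[c:5]1nc[cH:8][n:6][n:7]1.C1CC1[C:3]#[CH:1]>>CCC[c:5]1nc[cH:8][c:3](C2CC2)[cH:1]1.[N:6]#[N:7]`. On the ring, C5 carries the propyl group and is bonded to N7, N7 is bonded to N6, and N6 is bonded to C8, which carries a hydrogen. On the alkyne, C3 carries the cyclopropyl group, and C1 is the end carbon with its hydrogen. Partner A is `CCC[c:5]1nc[cH:8][n:6][n:7]1`, which bears C5, N6, N7 and C8, and partner B is `[CH:1]#[C:3]C1CC1`, which bears C1 and C3.

Now the bookkeeping. Two new bonds have to form, C5-C1 and C8-C3, and two ring bonds have to break, C5-N7 and N6-C8, which lets N6 and N7 leave as dinitrogen. The step drawn here, read from left to right, is a Diels-Alder reaction of a triazine or pyridazine with an alkyne in which dinitrogen leaves in the same kinetic step. From the saddle point the path followed at this level leads down to the aromatic ring and dinitrogen and passes the bicyclic adduct's geometry without stopping at a minimum.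

That leaves us with some open questions. How long are these four bonds at the saddle point? How far has each one come, and in what sequence do they change? Which partner gives electrons?

We begin with the geometry. The optimised structure has C5-C1 at 2.10 Å and C8-C3 at 2.23 Å and C5-N7 at 1.39 Å and N6-C8 at 1.38 Å at the transition state. The ring as drawn starts from C5-N7 at 1.34 Å at the reactant end of the path and N6-C8 at 1.33 Å.

To say how far each bond has come, we need a yardstick: by bond order is meant the Wiberg bond order in the IAO basis, by charge the IAO charge, at B3LYP-D3(BJ)/def2-SVP. The two new bonds appear as C5-C1 with a bond order of 0.38 at the transition state and C8-C3 with a bond order of 0.31. As a share of the whole change, C5-C1 has made 27% of its change in bond order, and C8-C3 has made 22% of its change in bond order. For the two ring bonds on their way out, C5-N7 has made 17% of its change in bond order, and N6-C8 has made 15% of its change in bond order. Across all four, the four forming and breaking bonds have made 20% of their change in bond order on average, and the transition state is early.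

What about the sequence? Along the path C5-C1 and C8-C3 change together. Turning to the ring bonds, along the path C5-C1 changes before C5-N7, and along the path C8-C3 changes before N6-C8. The path runs in two stages through a single transition state, with no minimum between them.

Next, the flow of electrons between the partners. Partner B has given up 0.07 e of charge at the transition state, and partner A has taken up 0.07 e of charge at the transition state. The orbitals belong beside that charge: the gap from the HOMO of partner B to the LUMO of partner A at B3LYP-D3(BJ)/def2-SVP, 4.8 eV, is smaller than the gap from the HOMO of partner A to the LUMO of partner B at B3LYP-D3(BJ)/def2-SVP, 7.3 eV.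

How high is the climb? Unless something else is named, an energy here is an electronic energy with zero-point energy at B3LYP-D3(BJ)/def2-TZVP on geometries from B3LYP-D3(BJ)/def2-SVP in the gas phase and a barrier is counted from the complex of the two partners. The calculation arrives at a 27.9 kcal/mol barrier at B3LYP-D3(BJ)/def2-TZVP//B3LYP-D3(BJ)/def2-SVP in the gas phase, in electronic energy with zero-point energy, above the complex of the two partners.

What does it cost to bend each partner into shape? The 22.4 kcal/mol of electronic energy to distort partner A, the 12.6 kcal/mol of electronic energy to distort partner B and the electronic interaction energy of -15.3 kcal/mol between them add up to the barrier of 19.7 kcal/mol in electronic energy above the separated molecules at B3LYP-D3(BJ)/def2-SVP in the gas phase.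

Where does the step end? Our last entry on the board is a -93.4 kcal/mol reaction energy at B3LYP-D3(BJ)/def2-TZVP//B3LYP-D3(BJ)/def2-SVP in the gas phase, in electronic energy with zero-point energy, between the minima at the two ends of the path.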